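Question: how high a barrier does a class of related reactions suggest for `C/C=C(\C)N=C=O` before the case itself is treated, and how close does that estimate come?

Start with the bonds. The reactant, written with labels as `C/[CH:9]=[C:2](\C)[N:6]=[C:4]=O`, is an open chain. C9 is joined to C2 by a double bond, C2 carries N6, and N6 is joined to C4 by a double bond; C4 carries a doubly bonded oxygen as well. The product `C[C@H:9]1[N:6]2[C:4](=O)[C@@:2]21C` is bicyclic. In it C2-C4 forms and C9-N6 forms. C2-C9 drops to a single bond, and N6-C4 drops to a single bond too. The two new bonds give two three-membered rings in the drawn product, one of C9, N6 and C2, the other of N6, C4 and C2, joined along the bond between C2 and N6. The whole change reads `C/[CH:9]=[C:2](\C)[N:6]=[C:4]=O>>C[C@H:9]1[N:6]2[C:4](=O)[C@@:2]21C`. Which other reactions change the same bonds?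

What makes these reactions one class: C2-C4 and C9-N6 form, and C2-C9 and C2-N6 and N6-C4 change their bond order; one reactant molecule; the RGD1 data set, computed anew at B3LYP-D3(BJ)/def2-SVP. Nothing else is shared by rule. The numbers of the class are counted over the 37 reactions of this class from the RGD1 data set that we have computed anew, each with a path of our own that joins its two ends.

Before such a collection is used, the convention for the energies is needed: barriers are counted from the minimum at the reactant end of the path; unless something else is named they are given in electronic energy, in the gas phase, at ωB97M-V/def2-TZVP//B3LYP-D3(BJ)/def2-SVP. How close does the card come over its own members? The test yields a mean absolute error of 14.7 kcal/mol for the card's own estimate of the barrier in electronic energy (the median of the other members), each member left out in turn.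

Where does the anchor lie? The collection has a median barrier of the class of 75.4 kcal/mol in electronic energy above the minimum at the reactant end of the path. The spread around it is marked at one end by a 10th-percentile barrier of the class of 54.2 kcal/mol and at the other by a 90th-percentile barrier of the class of 99.3 kcal/mol.

What does this say for the present reaction? Here the class card's estimate of 75.4 kcal/mol for the barrier in electronic energy above the minimum at the reactant end of the path at ωB97M-V/def2-TZVP//B3LYP-D3(BJ)/def2-SVP in the gas phase, made without this reaction, came out 8.4 kcal/mol too high.

Now the case itself. For this ring closure the computed path has a barrier of 67.0 kcal/mol in electronic energy above the minimum at the reactant end of the path at ωB97M-V/def2-TZVP//B3LYP-D3(BJ)/def2-SVP in the gas phase. From one end of the path to the other the calculation finds a reaction energy of 42.0 kcal/mol in electronic energy between the minima at the two ends of the path at ωB97M-V/def2-TZVP//B3LYP-D3(BJ)/def2-SVP in the gas phase. As for where the top of the path lies, the saddle point is late.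

The lengths remain. How long are the two new bonds at the saddle points of the collection? For the carbon-nitrogen contact there is a median C9-N6 length of 2.06 Å at the transition states of the class, with a 10th-percentile C9-N6 length of 1.83 Å; for the carbon-carbon contact there is a 10th-percentile C2-C4 length of 1.50 Å. Turned onto this reaction, the class card's estimate of 1.68 Å for C2-C4 at the transition state, made without this reaction, came out 0.14 Å too long, and the class card's estimate of 2.06 Å for C9-N6 at the transition state, made without this reaction, came out 0.06 Å too short. The optimised saddle point itself, where the reacting atoms form a ring of four atoms, shows 1.54 Å for C2-C4 and 2.12 Å for C9-N6 at the transition state. Which of the two new bonds has come further there? For that question, the bond orders are of Wiberg's kind, in the IAO basis, at B3LYP-D3(BJ)/def2-SVP. By this count, at the transition state, C9-N6 is less advanced than C2-C4.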